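What does the forecaster have? It has the two structures and the list of bonds that change, along with the level and the medium. It has no number from the calculation. I start where it started, with the drawing.

The step as drawn is `CC(=O)c1ccc([C:4]([CH2:5][B:2](C)C)=[O:8])cc1>>CC(=O)c1ccc([C:4](=[CH2:5])[O:8][B:2](C)C)cc1`. As drawn, from left to right, this step is a 1,3-shift of boron from carbon to oxygen in an alpha-boryl ketone.

Left side now. B2 carries two methyl groups and is bonded to C5. C5 is a methylene carbon joined to C4. C4 is the ketone carbon: it carries O8 by a double bond, and it carries the aryl ring. Across the ring from C4 sits an acetyl group, and none of its bonds changes as drawn.

Right side now. B2 sits on O8 and still has both methyl groups. C5 is a terminal methylene, doubly bonded to C4. I commit to the bond list. B2-O8 forms. B2-C5 breaks. C5-C4 rises to a double bond. C4-O8 drops to a single bond. Nothing is added and nothing leaves: the atoms on the left are the atoms on the right.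

Now the forecaster's thinking, step by step. The forecaster pictured the empty orbital on B2 reaching for the lone pair on O8. It reasoned that B2, C5, C4 and O8 would form a cyclic arrangement on the way. The forecaster argued that a boron-oxygen bond would be far stronger than a boron-carbon bond. It expected the step to run strongly downhill for that reason. It thought that the carbonyl would ease the stretching at C5 by conjugation, and that the aryl ring with its acetyl group would help further. Against this, it judged that the cyclic geometry and the rehybridising boron would keep the climb from vanishing. The forecaster concluded with one figure for the barrier. It reasoned that B2-C5 should be stretched past its normal length at the saddle point, and that B2-O8 should be partly formed there. It guessed a length for each of those two bonds. The forecaster reasoned that the step would release energy yet would need the cyclic geometry largely assembled, so it expected a central transition state.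

I leave the drawing here and take up the calculation. The level is ωB97M-V/def2-TZVP//B3LYP-D3(BJ)/def2-SVP in the gas phase and the energies are given in free energy (low modes after Grimme, 1 M), unless something else is named; a barrier is counted from the minimum at the reactant end of the path.

I begin with the two ends of the path. The step comes with a reaction energy in free energy (low modes after Grimme, 1 M) between the minima at the two ends of the path at ωB97M-V/def2-TZVP//B3LYP-D3(BJ)/def2-SVP in the gas phase that comes to -16.5 kcal/mol.

Does the medium matter for the climb? Going from the gas phase to the SMD (solvation model based on density) continuum model of acetonitrile at B3LYP-D3(BJ)/def2-SVP, in electronic energy, raises the barrier, counted from the reactant at its lowest located minimum, by 1.2 kcal/mol. Going from the gas phase to the SMD (solvation model based on density) continuum model of toluene at B3LYP-D3(BJ)/def2-SVP, in electronic energy, moves the barrier, counted from the reactant at its lowest located minimum, by 0.7 kcal/mol, which counts as about the same.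

Now the height itself. Keeping the structures of the saddle point and of the minima on both sides as B3LYP-D3(BJ)/def2-SVP gave them, the barrier in free energy (low modes after Grimme, 1 M) above the minimum at the reactant end of the path in the gas phase is 10.0 kcal/mol at B3LYP-D3(BJ)/def2-SVP, 9.8 kcal/mol at M06-2X/6-311+G(d,p), 7.5 kcal/mol at PBE0-D3(BJ)/def2-SVP, 10.6 kcal/mol at ωB97X-D/def2-SVP and 8.9 kcal/mol at ωB97M-V/def2-TZVP. The blind forecast of 13.0 kcal/mol for the barrier in free energy (low modes after Grimme, 1 M) above the minimum at the reactant end of the path at ωB97M-V/def2-TZVP//B3LYP-D3(BJ)/def2-SVP in the gas phase lies 4.1 kcal/mol over the calculated value.

Next, the geometry. I start with the bond that breaks. On the left I have B2-C5 measuring 1.60 Å at the reactant end of the path. Then comes B2-C5 measuring 1.89 Å at the transition state. The forecast of 1.90 Å for B2-C5 is 0.01 Å longer than the calculated value and counts as a hit.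

Now the bond that forms. On the right I have B2-O8 measuring 1.38 Å at the product end of the path. Back up the path sits B2-O8 measuring 1.57 Å at the transition state. The forecast of 1.85 Å for B2-O8 is 0.28 Å longer than the calculated value.

Lengths alone leave one question open. How far have the bonds come? For that I need a scale. Charges are IAO charges and bond orders are Wiberg bond orders in the IAO basis, at B3LYP-D3(BJ)/def2-SVP.

The bonds to boron carry a B2-O8 bond order of 0.72 at the transition state and a B2-C5 bond order of 0.55. The two bonds of the carbon-oxygen frame carry a C5-C4 bond order of 1.30 and a C4-O8 bond order of 1.31.

I put those on a percentage scale. B2-O8 has covered 59% of the way to its product bond order. B2-C5 has covered 43% of the way to its product bond order. At the transition state, B2-C5 is less advanced than B2-O8. The pair comes with a synchronicity of 0.84 at the transition state. The path runs in one stage. The two forming and breaking bonds have made 51% of their change in bond order on average at the transition state. The blind forecast that the transition state would be central holds: the saddle point is central.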